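`[CH:8]#[N+:9][NH-:6].CS(=O)(=O)[C:4]#[N:7]`

The left side holds two small molecules. In the three-atom chain, C8 carries one hydrogen and is joined by a triple bond to N9. N9 bears a formal positive charge and is bonded to N6, which carries one hydrogen and a formal negative charge. So a reacting atom sits at each end of the chain, and a single hydrogen is the one substituent at each of those ends. In the other molecule, C4 is joined by a triple bond to N7 and by a single bond to the sulfur of a methylsulfonyl group. That sulfur carries two oxygens and a methyl group and stands next to C4, while N7 has no neighbour beyond C4.

The reaction as drawn is `[CH:8]#[N+:9][NH-:6].CS(=O)(=O)[C:4]#[N:7]>>CS(=O)(=O)[c:4]1[nH:6][n:9][cH:8][n:7]1`.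

As drawn, from left to right, this step is a 1,3-dipolar cycloaddition of a nitrile imine to a nitrile.

Two bonds form, C8-N7 and N6-C4. They tie the ends of the chain to the two atoms of the other molecule's triple bond. The product is drawn with a five-membered ring. Going round it one meets C4, N6, N9, C8 and N7, with the methylsulfonyl group on C4 and hydrogens on N6 and C8. The bonds C8-N9 and N7-C4 are triple on the left and lie in the ring on the right.

Bond orders are Wiberg bond orders in the IAO basis. What follows is electronic energy at B3LYP-D3(BJ)/def2-SVP in the gas phase wherever nothing else is named, with each barrier counted from the complex of the two partners.

The pairs to look at are C8 with N7 and N6 with C4: at 1% of the stretch of the path in which the bonds change the electronic energy at B3LYP-D3(BJ)/def2-SVP in the gas phase is 2.7 kcal/mol above the complex of the two partners, with C8-N7 at 2.72 Å (bond order 0.07), N6-C4 at 2.35 Å (0.12).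

Where does the transition state lie? The transition state comes at 27% of the stretch of the path in which the bonds change.

How high does the path stand there? The calculation finds a barrier in electronic energy above the complex of the two partners at B3LYP-D3(BJ)/def2-SVP in the gas phase that comes to 5.0 kcal/mol. Beside it stands a barrier in electronic energy above the complex of the two partners at ωB97M-V/def2-TZVP//B3LYP-D3(BJ)/def2-SVP in the gas phase that comes to 5.9 kcal/mol.

How far have the two forming bonds come at that point? The two forming bonds have made 17% of their change in bond order at the transition state, on average: by that measure (under 40% early, over 60% late) it is early; where it lies on the way, in per cent of the stretch, is another measure.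

Along the path the bonds change in one stage.

The bonds to look at again are C8-N7 and N6-C4: at 100% of the stretch of the path in which the bonds change the electronic energy at B3LYP-D3(BJ)/def2-SVP in the gas phase is 75.2 kcal/mol below the complex of the two partners, with C8-N7 at 1.45 Å (bond order 1.23), N6-C4 at 1.37 Å (1.24).

At 100% of that stretch the path is not yet at its end: the energy there lies 10.0 kcal/mol above the minimum at the product end of the path. Over the whole path the calculation gives a -85.2 kcal/mol reaction energy in electronic energy between the minima at the two ends of the path at B3LYP-D3(BJ)/def2-SVP in the gas phase.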